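In `Br/[C:9](=[CH:3]\COC[CH:6]=[CH2:8])[CH:7]=[CH2:1]>>Br[C:9]1=[CH:7][CH2:1][CH2:8][C@@H:6]2COC[C@@H:3]21`, two bonds have to be made, C3-C6 and C1-C8. No bond in the drawing is lost outright: C3-C9, C7-C1 and C6-C8 each drops to a single bond, and C9-C7 rises to a double bond.

The step drawn here, read from left to right, is an intramolecular Diels-Alder reaction.

The diene runs through C1, C7, C9 and C3, with bromine on C9, and its partner is the alkene made of C6 and C8. Two methylene groups and the ether oxygen link C3 to C6, so the whole change takes place within one molecule. In the product a six-membered ring runs through C3, C9, C7, C1, C8 and C6, and a five-membered ring holds C3, C6, the oxygen and the two methylene carbons.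

What sort of saddle point lies between these two structures? The saddle point and the minima on both sides were optimised at B3LYP-D3(BJ)/def2-SVP, and the ring fusion at this saddle point is cis.

How high is the barrier, and what number does each other level give? Every other level here is a single point on the geometries from that optimisation. Unless something else is named, an energy here is an electronic energy at B3LYP-D3(BJ)/def2-SVP in the gas phase and a barrier is counted from the reactant at its lowest located minimum. The calculation places this step at a barrier that comes to 21.8 kcal/mol above the reactant at its lowest located minimum, in electronic energy at B3LYP-D3(BJ)/def2-SVP in the gas phase.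

A single point with another basis set yields a barrier that comes to 24.0 kcal/mol above the reactant at its lowest located minimum, in electronic energy at B3LYP-D3(BJ)/def2-TZVP//B3LYP-D3(BJ)/def2-SVP in the gas phase. Changing the method brings a barrier that comes to 19.5 kcal/mol above the reactant at its lowest located minimum, in electronic energy at PBE0-D3(BJ)/def2-SVP//B3LYP-D3(BJ)/def2-SVP in the gas phase. The remaining level yields a barrier that comes to 25.2 kcal/mol above the reactant at its lowest located minimum, in electronic energy at ωB97X-D/def2-SVP//B3LYP-D3(BJ)/def2-SVP in the gas phase.

What energy separates the two ends of the step? The optimised level has a -39.0 kcal/mol reaction energy between the reactant and the product, each at its lowest located minimum, in electronic energy at B3LYP-D3(BJ)/def2-SVP in the gas phase. The other basis set brings a -33.3 kcal/mol reaction energy between the reactant and the product, each at its lowest located minimum, in electronic energy at B3LYP-D3(BJ)/def2-TZVP//B3LYP-D3(BJ)/def2-SVP in the gas phase. Next comes a -49.8 kcal/mol reaction energy between the reactant and the product, each at its lowest located minimum, in electronic energy at PBE0-D3(BJ)/def2-SVP//B3LYP-D3(BJ)/def2-SVP in the gas phase. The remaining level gives a -47.8 kcal/mol reaction energy between the reactant and the product, each at its lowest located minimum, in electronic energy at ωB97X-D/def2-SVP//B3LYP-D3(BJ)/def2-SVP in the gas phase.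

Now for the barrier again: what does each single point change against the level of the optimisation? Beginning with the basis set, in electronic energy in the gas phase, the change from B3LYP-D3(BJ)/def2-SVP to B3LYP-D3(BJ)/def2-TZVP//B3LYP-D3(BJ)/def2-SVP raises the barrier, counted from the reactant at its lowest located minimum, by 2.2 kcal/mol. Then, in the same order, in electronic energy in the gas phase, the change from B3LYP-D3(BJ)/def2-SVP to PBE0-D3(BJ)/def2-SVP//B3LYP-D3(BJ)/def2-SVP lowers the barrier, counted from the reactant at its lowest located minimum, by 2.3 kcal/mol. For the third of these single points, in electronic energy in the gas phase, the change from B3LYP-D3(BJ)/def2-SVP to ωB97X-D/def2-SVP//B3LYP-D3(BJ)/def2-SVP raises the barrier, counted from the reactant at its lowest located minimum, by 3.4 kcal/mol. Outside that comparison, ωB97M-V/def2-TZVP, which benchmarks usually find more accurate, gives this step a barrier of 26.6 kcal/mol and a reaction energy of -42.1 kcal/mol on the same geometries.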